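`c1ccc([C:1]#[N+:3][CH2-:4])cc1.c1coc(C[C:2]#[CH:9])n1`

Student: What does a phenyl group on C1 do to the barrier of this ring closure, compared with a plain hydrogen?

Tutor: Let us start with the drawings and leave the energies for later. The phenyl member is `c1ccc([C:1]#[N+:3][CH2-:4])cc1.c1coc(C[C:2]#[CH:9])n1>>c1ccc([C:1]2=[N:3][CH2:4][CH:9]=[C:2]2Cc2ncco2)cc1`, and the hydrogen member is `[CH:1]#[N+:3][CH2-:4].c1coc(C[C:2]#[CH:9])n1>>c1coc(C[C:2]2=[CH:9][CH2:4][N:3]=[CH:1]2)n1`. In both, C1 is bound to N3, and N3 is bound to the methylene end C4. The other molecule, `[CH:9]#[C:2]Cc1ncco1`, is the same in both members. Its alkyne carbon C2 carries the methylene arm to the oxazole ring, and C9 is the terminal alkyne carbon. The new bonds are C1-C2 and C4-C9.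

The one change sits on C1, an atom that gains a bond. That carbon carries hydrogen in `[CH:1]#[N+:3][CH2-:4]` and phenyl in `[CH2-:4][N+:3]#[C:1]c1ccccc1`. C4 and C9 carry the same groups in both members.

What would one expect from these structures alone? The forecaster reasoned that phenyl would conjugate with the dipole. It thought this would stabilise the starting molecule more than the transition state. It also expected a flat phenyl ring on C1 to meet the oxazole arm on C2 and have to twist. Hydrogen on C1 should face no such problem. The forecaster concluded that the hydrogen member would have the lower barrier, and it guessed a clear gap between the two.

For the energies, here the level is ωB97M-V/def2-TZVP//B3LYP-D3(BJ)/def2-SVP in the gas phase, energies are told in electronic energy and a barrier is measured from the separated molecules, save where something else is named. On the order of the two barriers, the blind forecast that the hydrogen member would have the lower barrier does not hold: the barrier in electronic energy above the separated molecules at ωB97M-V/def2-TZVP//B3LYP-D3(BJ)/def2-SVP in the gas phase for the phenyl member, 5.4 kcal/mol, is lower than that for the hydrogen member, 7.2 kcal/mol. As to the size of the gap, the blind forecast of 3.0 kcal/mol for the gap by which the hydrogen member would lie below the other, both barriers taken in electronic energy above the separated molecules at ωB97M-V/def2-TZVP//B3LYP-D3(BJ)/def2-SVP in the gas phase, came out 4.8 kcal/mol too large. Going from hydrogen to phenyl on C1, the barrier in electronic energy above the separated molecules at ωB97M-V/def2-TZVP//B3LYP-D3(BJ)/def2-SVP in the gas phase of the phenyl member lies 1.8 kcal/mol below that of the hydrogen member.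

Now let us look at the transition states, beginning at the carbon that carries the change. The bond to ask about there is C1-C2. In the optimised structures, C1-C2 at the transition state of the hydrogen member, 2.42 Å, is shorter than that bond at the transition state of the phenyl member, 2.50 Å. The other new bond is C4-C9, and C4-C9 at the transition state of the hydrogen member, 2.49 Å, is longer than that bond at the transition state of the phenyl member, 2.42 Å. Within each member, C4-C9 at the transition state of the hydrogen member, 2.49 Å, is longer than C1-C2, 2.42 Å, while C1-C2 at the transition state of the phenyl member, 2.50 Å, is longer than C4-C9, 2.42 Å.

Lengths are one measure, and bond orders are another. Here bond orders are Wiberg bond orders in the IAO basis, at B3LYP-D3(BJ)/def2-SVP. At the transition state of the hydrogen member, C4-C9 and C1-C2 are about equally far along, and C4-C9 and C1-C2 are about equally far along at the transition state of the phenyl member. Side by side, the two members are about the same in the share of its change in bond order that C1-C2 has made and the share of its change in bond order that C4-C9 has made, all at the transition state. On the position along the path, the transition state is early in both members.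

Next comes the end of the step, where the reaction energy in electronic energy between the separate, relaxed molecules of the two sides at ωB97M-V/def2-TZVP//B3LYP-D3(BJ)/def2-SVP in the gas phase for the hydrogen member, -96.5 kcal/mol, and that for the phenyl member, -97.2 kcal/mol, are about the same. For comparison, the barrier in electronic energy above the separated molecules at B3LYP-D3(BJ)/def2-SVP in the gas phase for the hydrogen member, 4.8 kcal/mol, is higher than that for the phenyl member, 2.3 kcal/mol.

Does the C1-C2 distance at the transition state go along with the barrier here?

In this pair the lower barrier in electronic energy above the separated molecules at ωB97M-V/def2-TZVP//B3LYP-D3(BJ)/def2-SVP in the gas phase goes with the longer C1-C2 distance at the transition state.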